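This case starts from what a forecaster had in hand before any calculation. The forecaster could see the structures, the bonds that change, the level of theory and the medium. It could see no number: no energy, no distance and no bond order of the calculation reached it. Its reasoning can therefore be set beside the results item by item.

The step under discussion is `CS[C:5](=[S:2])[O:6][C@H:3](C(F)(F)F)[CH2:4][N+](=O)[O-]>>CS[C:5]([SH:2])=[O:6].O=[N+]([O-])/[CH:4]=[CH:3]\C(F)(F)F`.

The step drawn here, read from left to right, is a Chugaev elimination.

In the reactant a methylthio group and a thione sulfur, S2, are both bonded to C5. O6 links C5 to C3. C3 bears the trifluoromethyl group and one hydrogen. Its neighbour C4 bears the nitro group and two hydrogens, of which H4 is the one that moves. The drawing fixes the task: H4-S2 forms, H4-C4 breaks and C3-O6 breaks. On the product side C4-C3 rises to a double bond, O6-C5 rises to a double bond and C5-S2 drops to a single bond. One product is an alkene with the nitro group on C4 and the trifluoromethyl group on C3. The other is a small molecule in which C5 holds the methylthio group, a carbonyl oxygen O6 and S2 with H4 attached. The reacting atoms S2, C5, O6, C3, C4 and H4 form a ring of six atoms at the transition state.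

The forecaster reasoned that the nitro group on C4 would make H4 markedly acidic and would help C4 carry negative charge as the proton departed. It thought the trifluoromethyl group on C3 would disfavour positive charge there and discourage an early loosening of C3-O6. The forecaster concluded that the hydrogen transfer should run ahead of the carbon-oxygen cleavage. It expected H4-C4 to be stretched clearly past the midpoint of the transfer and C3-O6 to stand about midway through its cleavage. The forecaster judged that the transition state as a whole would be central. It reasoned that the acidic proton should lower the barrier and that the trifluoromethyl group on the carbon losing oxygen should raise it. The forecaster judged that these two effects would roughly cancel.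

Energies come next, and one convention covers them. Here the level is ωB97M-V/def2-TZVP//B3LYP-D3(BJ)/def2-SVP in the gas phase, energies are told in electronic energy and a barrier is measured from the reactant at its lowest located minimum, save where something else is named. The saddle point of this step has a single imaginary frequency of 982i cm-1. The climb to that saddle point comes out as a barrier of 47.4 kcal/mol at ωB97M-V/def2-TZVP//B3LYP-D3(BJ)/def2-SVP in the gas phase, in electronic energy, above the reactant at its lowest located minimum. The blind forecast of 30.0 kcal/mol for the barrier in electronic energy above the reactant at its lowest located minimum at ωB97M-V/def2-TZVP//B3LYP-D3(BJ)/def2-SVP in the gas phase came out 17.4 kcal/mol too low. The step as a whole carries an 18.7 kcal/mol reaction energy at ωB97M-V/def2-TZVP//B3LYP-D3(BJ)/def2-SVP in the gas phase, in electronic energy, between the separate, relaxed molecules of the two sides.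

The geometry of the ring is the next question, beginning with the hydrogen in transit between carbon and sulfur. The carbon side of that transfer opens with an H4-C4 distance of 1.10 Å at the reactant end of the path and stands at an H4-C4 distance of 1.49 Å at the transition state. The forecast of 1.40 Å for H4-C4 came out 0.09 Å too short, which counts as a hit. On the sulfur side the optimised structure has an H4-S2 distance of 1.55 Å, set against an H4-S2 distance of 1.36 Å at the product end of the path. The carbon-oxygen bond of the ring opens with a C3-O6 distance of 1.41 Å at the reactant end of the path and reaches a C3-O6 distance of 1.80 Å at the transition state. The forecast of 1.85 Å for C3-O6 came out 0.05 Å too long, which counts as a hit.

The motion that carries the system across the saddle point can be divided among these three bonds. H4-C4 makes up 57% of the stretching of the three forming and breaking bonds in the imaginary mode, and H4-S2 makes up 40% of the stretching of the three forming and breaking bonds in the imaginary mode. C3-O6 makes up 3% of the stretching of the three forming and breaking bonds in the imaginary mode.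

How far each bond has travelled is a question of bond order, and the bond orders are of Wiberg's kind, in the IAO basis and the charges are IAO charges, at B3LYP-D3(BJ)/def2-SVP. The bonds that form or break show a bond order of 0.59 for H4-S2 at the transition state, a bond order of 0.33 for H4-C4 and a bond order of 0.49 for C3-O6. The other ring bonds stand at a bond order of 1.29 for C4-C3, a bond order of 1.41 for O6-C5 and a bond order of 1.28 for C5-S2. The bond order of C3-O6 at the transition state, 0.49, is larger than that of H4-C4, 0.33.

Two ring atoms of the thiocarbonyl unit can be followed by charge. The sulfur goes from -0.17 e on S2 at the reactant end of the path to -0.03 e on S2 at the transition state. The ring oxygen goes from -0.30 e on O6 at the reactant end of the path to -0.36 e on O6 at the transition state.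

The bond orders can also be expressed as progress toward the products. H4-S2 has covered 62% of the way to its product bond order at the transition state, and H4-C4 has covered 64% of the way to its product bond order. C3-O6 has covered 48% of the way to its product bond order. H4-C4 and H4-S2 are about equally far along at the transition state, and at the transition state, H4-C4 is further along than C3-O6. On average the three forming and breaking bonds stand at 58% of their change in bond order at the transition state. The step has a synchronicity of 0.91 at the transition state, and along the path the bonds change in one stage. On the look of the saddle point as a whole, the blind forecast that the transition state would be central holds: the transition state is central.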